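Bonds to make and break in `CC(=O)c1ccc([C:5]2=[C:7](C)[C:10](=[O:3])[C:4](=[O:6])[O:1]2)cc1>>CC(=O)c1ccc([C:5]([C:7](C)=[C:10]=[O:3])=[O:1])cc1.[C-:4]#[O+:6]`: O1-C4 and C4-C10 break, and all the rest is changes of order between atoms already joined.

As drawn, from left to right, this step is a loss of carbon monoxide from a furan-2,3-dione to an alpha-oxoketene.

Start with the reactant. It has a five-membered ring of O1, C4, C10, C7 and C5. O1 is the ring oxygen, joined to C4 and to C5. C4 bears the carbonyl oxygen O6, and its neighbour C10 bears the carbonyl oxygen O3, so the ring holds two adjacent carbonyl carbons. The ring's carbon-carbon double bond runs between C5 and C7. C7 carries a methyl group. C5 carries a phenyl ring, and that phenyl ring has an acetyl group para to C5. No hydrogen sits on any of the labelled atoms.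

Note to self: the two bonds that break are the two ring bonds of C4, so C4 leaves with O6 as carbon monoxide. C4-O6 rises to a triple bond, and the drawn structure has a formal minus on C4 and a formal plus on O6. O1 stays on C5. O1-C5 rises to a double bond, which makes C5 a ketone carbon bearing the phenyl ring. C7-C5 drops to a single bond and C10-C7 rises to a double bond. C10 now has two double bonds, one to C7 and one to O3, and this is the ketene carbon; C10-O3 is drawn double on both sides of the arrow. The five-membered ring is gone, and the organic product is an open chain with C7, bearing its methyl group, between the ketone carbon C5 and the ketene carbon C10. The acetyl group stands as drawn on both sides.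

B3LYP-D3(BJ)/def2-SVP, gas phase, for energies, geometries and harmonic frequencies alike; in this class one molecule passes through the saddle point, and both barriers count from the reactant at its lowest located minimum.

Vibrations keep half a quantum each even at absolute zero: the zero-point energy; its change on the way to the saddle point goes into the barrier.

A correction of -3.0 kcal/mol leads from 35.7 kcal/mol in electronic energy to 32.7 kcal/mol with zero-point energy.

Over 313 counted reactions of the class: a median of -2.8 kcal/mol, -3.0 kcal/mol to -2.5 kcal/mol for four in five.

What to try on a further reaction of the class: take off 2.8 kcal/mol, allow a margin of 0.3 kcal/mol; at least four cases in five stayed inside that.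

What the median correction gives here, 32.9 kcal/mol, misses the computed 32.7 kcal/mol by 0.2 kcal/mol: inside the margin.

How often such an estimate holds was counted on some computed cases of the class; for further cases it may hold less often.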